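Let us start with what the drawing gives us. Our starting material is `CC(C)[C:7]([S:6][CH2:4][CH:5]=[CH2:2])=[CH2:1]`. C7 carries an isopropyl group, a double bond to C1 and a single bond to S6. On the other side of S6 sits the allyl group: the methylene carbon C4, then C5, then C2. C1 and C2 are both methylene ends and bear no substituent. Read along the chain, we have C1, C7, S6, C4, C5 and C2, six atoms whose two ends can reach each other.

Now we write down what has to change. C1-C2 forms and S6-C4 breaks. C7-S6 rises to a double bond, and so does C4-C5. C1-C7 drops to a single bond, and so does C5-C2. The product is `[CH2:4]=[CH:5][CH2:2][CH2:1][C:7](=[S:6])C(C)C`, a thioketone with the isopropyl group still on C7 and a new terminal alkene at the far end of the chain.

So where is the fork? Both paths make and break the same bonds, and in each the reacting atoms form a ring of six atoms. The paths differ by name alone: one goes through a boat transition state, the other through a chair.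

From the structures one would expect the shape of that ring to matter. The forecaster reasoned that the chair would stagger the forming and breaking bonds. It expected that the boat would force the termini into eclipsing positions and would bring C7 and C5 into closer contact. The forecaster argued that the long bonds from sulfur to carbon would ease that penalty on the boat. The forecaster judged that the isopropyl group on C7 would draw no strong distinction between the two shapes. It thought that the bare terminus C2 would favour neither shape. The forecaster expected that the chair path would have the lower barrier and that the long bonds would soften the gap to the boat.

For the energies, energies are given in electronic energy at ωB97M-V/def2-TZVP//B3LYP-D3(BJ)/def2-SVP in the gas phase, unless something else is named, and a barrier is counted from the reactant at its lowest located minimum. The blind forecast that the chair path would have the lower barrier holds: the barrier in electronic energy above the reactant at its lowest located minimum at ωB97M-V/def2-TZVP//B3LYP-D3(BJ)/def2-SVP in the gas phase on the boat path, 31.6 kcal/mol, is higher than that on the chair path, 25.8 kcal/mol. As for the size, the blind forecast of 4.0 kcal/mol for the gap by which the chair path would lie below the other, both barriers taken in electronic energy above the reactant at its lowest located minimum at ωB97M-V/def2-TZVP//B3LYP-D3(BJ)/def2-SVP in the gas phase, came out 1.8 kcal/mol too small, which counts as a hit.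

With both barriers on the board, we can state the comparison. The chair path is favoured over the boat path, of the paths computed, and the barrier in electronic energy above the reactant at its lowest located minimum at ωB97M-V/def2-TZVP//B3LYP-D3(BJ)/def2-SVP in the gas phase of the chair path lies 5.8 kcal/mol below that of the boat path.

What of the two ends of the reaction? Both paths lead to the one product we drew. In the calculation, the reaction energy in electronic energy between the separate, relaxed molecules of the two sides at ωB97M-V/def2-TZVP//B3LYP-D3(BJ)/def2-SVP in the gas phase on the boat path, -4.6 kcal/mol, and that on the chair path, -4.4 kcal/mol, are about the same.

Next we turn to the two transition states themselves, and here by bond order is meant the Wiberg bond order in the IAO basis, by charge the IAO charge, at B3LYP-D3(BJ)/def2-SVP. Where on the way from reactant to product do these saddle points stand? The transition state is central in both paths.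

Take the bond that breaks, and ask how far it has come on each path. The share of its change in bond order that S6-C4 has made at the boat transition state, 60%, is larger than that at the chair transition state, 52%. Staying with the boat, we set the new bond beside the breaking one: at the boat transition state, C1-C2 is less advanced than S6-C4.

Then we go across the two paths for the remaining atoms and the forming bond. The two paths are about the same in the share of its change in bond order that C1-C2 has made, the charge on C1, the charge on S6, the charge on C4 and the charge on C2, all at the transition state.

We close the board with a second pair of barriers, taken from the calculation that supplied the geometries. The barrier in electronic energy above the reactant at its lowest located minimum at B3LYP-D3(BJ)/def2-SVP in the gas phase on the chair path, 18.8 kcal/mol, is lower than that on the boat path, 23.3 kcal/mol.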